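A: In `CO[C:4](=[CH2:6])/[CH:3]=[CH:9]/CCC/[CH:1]=[CH:8]/C(F)(F)F>>CO[C:4]1=[CH:3][C@@H:9]2CCC[C@H:1]2[C@H:8](C(F)(F)F)[CH2:6]1` two bonds have to be made, C6-C8 and C9-C1. As drawn, no bond breaks. C6-C4 drops to a single bond, C3-C9 drops to a single bond, C8-C1 drops to a single bond, and C4-C3 rises to a double bond.

B: What does each new bond join?

A: C6 and C9 are the two ends of the conjugated run C6, C4, C3, C9, with the methoxy group on C4. C8 and C1 are the two carbons of the remaining double bond, and the trifluoromethyl group stands on C8. Three methylene carbons tie C9 to C1.

B: Which rings does that give?

A: C4, C3, C9, C1, C8 and C6 close a six-membered ring. C9, C1 and the three methylene carbons close a five-membered ring. As drawn, from left to right, this step is an intramolecular Diels-Alder reaction.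

B: Where does the geometry come from?

A: The saddle point and the minima on both sides were optimised at B3LYP-D3(BJ)/def2-SVP in the gas phase. At that saddle point the ring fusion at C9-C1 is trans.

B: Two things are open, then. How high is the barrier, and what do other levels give for these same structures?

A: Unless something else is named, an energy here is an electronic energy at B3LYP-D3(BJ)/def2-SVP in the gas phase, and a barrier is counted from the reactant at its lowest located minimum. The calculation finds a barrier in electronic energy above the reactant at its lowest located minimum at B3LYP-D3(BJ)/def2-SVP in the gas phase that comes to 22.5 kcal/mol.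

B: Now the single points on those geometries. Which comes first?

A: The first single point gives a barrier in electronic energy above the reactant at its lowest located minimum at B3LYP/6-31G(d)//B3LYP-D3(BJ)/def2-SVP in the gas phase that comes to 30.4 kcal/mol.

B: And the next?

A: Here the step has a barrier in electronic energy above the reactant at its lowest located minimum at M06-2X/def2-TZVP//B3LYP-D3(BJ)/def2-SVP in the gas phase that comes to 28.9 kcal/mol.

B: The remaining one?

A: For this saddle point there is a barrier in electronic energy above the reactant at its lowest located minimum at ωB97X-D/def2-TZVP//B3LYP-D3(BJ)/def2-SVP in the gas phase that comes to 31.0 kcal/mol.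

B: Now the reaction energies, in the same order.

A: The step comes out with a -35.3 kcal/mol reaction energy in electronic energy between the separate, relaxed molecules of the two sides at B3LYP-D3(BJ)/def2-SVP in the gas phase. Next stands a -29.2 kcal/mol reaction energy in electronic energy between the separate, relaxed molecules of the two sides at B3LYP/6-31G(d)//B3LYP-D3(BJ)/def2-SVP in the gas phase. After it comes a -34.9 kcal/mol reaction energy in electronic energy between the separate, relaxed molecules of the two sides at M06-2X/def2-TZVP//B3LYP-D3(BJ)/def2-SVP in the gas phase. The last entry is a -36.6 kcal/mol reaction energy in electronic energy between the separate, relaxed molecules of the two sides at ωB97X-D/def2-TZVP//B3LYP-D3(BJ)/def2-SVP in the gas phase.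

B: Back to the barrier. How large is each shift against the level of the geometry?

A: Set against B3LYP-D3(BJ)/def2-SVP, B3LYP/6-31G(d)//B3LYP-D3(BJ)/def2-SVP raises the barrier, counted from the reactant at its lowest located minimum, by 7.9 kcal/mol, both in electronic energy in the gas phase.

B: The next one?

A: Set against B3LYP-D3(BJ)/def2-SVP, M06-2X/def2-TZVP//B3LYP-D3(BJ)/def2-SVP raises the barrier, counted from the reactant at its lowest located minimum, by 6.4 kcal/mol, both in electronic energy in the gas phase.

B: And the remaining level?

A: Set against B3LYP-D3(BJ)/def2-SVP, ωB97X-D/def2-TZVP//B3LYP-D3(BJ)/def2-SVP raises the barrier, counted from the reactant at its lowest located minimum, by 8.5 kcal/mol, both in electronic energy in the gas phase.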